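At the reactant end of the path, before any bond has started to change, the whole step can be read from its structures: `Fc1c(F)c(F)c([C:3]2=[CH:7][C@@H:9]3[CH:4]=[CH:1][C@H:5]2[CH2:6][CH2:11]3)c(F)c1F>>Fc1c(F)c(F)c(-[c:3]2[cH:7][cH:9][cH:4][cH:1][cH:5]2)c(F)c1F.[CH2:6]=[CH2:11]`. The step drawn here, read from left to right, is a retro-Diels-Alder loss of an alkene from a bicyclooctadiene to an arene.

What is the reactant? It has two bridgehead carbons, C9 and C5, each carrying one hydrogen, and three two-carbon bridges run between them. One bridge is C7-C3, drawn as a double bond. A second is C4-C1, also drawn as a double bond. The third is C11-C6, saturated, with two hydrogens on each of its carbons.

What stands on the other side of the arrow? There are two molecules. One is ethene, made of C6 and C11 with their hydrogens. The other is a biaryl: C3, C7, C9, C4, C1 and C5 now make up a benzene ring, joined through C3 to the pentafluorophenyl ring that the reactant already carried.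

Which bonds break? Two do: C9-C11 and C5-C6. These are the two links between the saturated bridge and the rest of the skeleton, and with both gone that bridge leaves as ethene. No new connection between atoms is made anywhere in the step.

What becomes of the bonds that stay? C6-C11 rises to a double bond. C9-C7, C9-C4, C3-C5 and C5-C1, all single in the reactant, gain double-bond character and are bonds of the benzene ring in the product. C7-C3 and C1-C4, double in the reactant, are bonds of that benzene ring too. The fluorinated ring stands outside this list: none of its bonds changes, and neither does its bond to C3.

What sits at the reacting atoms? C3 bears the pentafluorophenyl group, with fluorine on all five ring carbons other than the one bound to C3, so two fluorines stand on the carbons flanking that link. C7, C4 and C1 each carry one hydrogen, and the skeleton has no other substituent. The two breaking bonds therefore differ as drawn. C5-C6 starts at the bridgehead bonded directly to C3, the carbon with the aryl group. C9-C11 starts at the bridgehead whose neighbours in the unsaturated bridges, C7 and C4, carry hydrogen alone.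

Counted from the minimum at the reactant end of the path, the energies are electronic, at B3LYP-D3(BJ)/def2-SVP in the gas phase; how far a bond has come is measured by the share made of its change in Wiberg bond order from end to end of the path. 29.4 kcal/mol up to the saddle point, -4.9 kcal/mol from end to end of the path. The saddle point in numbers: C9-C11 2.12 Å (bond order 0.47) and C5-C6 2.09 Å (bond order 0.49).

The 43 steps of its class, computed alike, have a median of 50% for how far the two breaking bonds have come at the saddle point, and eight of ten lie between 49% and 50%; here it is 50% on the mean: this step lies at the upper edge of that span. Up to a reaction energy of -10.3 kcal/mol, their median, these steps make up the more downhill half, with saddle points at a median of 49%; the other half at 50%: in this class the two halves do not part clearly; this step is of the less downhill half. Three classes computed alike, in the order of their median reaction energies, each with that median and with the median of how far the bonds have come at its saddle points: 405 steps of the kind a 1,3-dipolar cycloaddition of a sulfine (a thiocarbonyl oxide) to an alkyne: -57.5 kcal/mol, 30%; this step's own class, 43 steps: -10.3 kcal/mol, 50%; 74 steps of the kind a loss of dinitrogen from a 2,5-disubstituted tetrazole to a nitrile imine: +20.4 kcal/mol, 68%. At the more reliable ωB97M-V/def2-TZVP the median reaction energy for the 1,3-dipolar cycloaddition of a sulfine to an alkyne would be about -50 kcal/mol in place of -57.5 kcal/mol.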